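Let us begin with what the drawing gives us. On the left of the board stands `CC(C)[C:8]#[N+:9][O-:3]`, a nitrile oxide: C8 carries an isopropyl group, and a chain of three atoms runs from C8 through N9 to O3, with a formal positive charge on N9 and a formal negative charge on O3. Beside it stands `C1CC1[C:4]#[CH:1]`, a terminal alkyne: C4 carries a cyclopropyl group, and C1 carries a single hydrogen.

Three atoms of one molecule, C8, N9 and O3, and two of the other, C1 and C4, make up the ring of the product, five atoms in all. The two ends of the chain, C8 and O3, each need a new partner, and the alkyne offers two carbons, so two ways of joining are open to us.

One way is `CC(C)[C:8]#[N+:9][O-:3].C1CC1[C:4]#[CH:1]>>CC(C)[c:8]1[n:9][o:3][c:4](C2CC2)[cH:1]1`. Here C8-C1 forms and O3-C4 forms. The carbon with the cyclopropyl group ends up bonded to oxygen, and we call this the substituted carbon at oxygen path. The other way is `CC(C)[C:8]#[N+:9][O-:3].C1CC1[C:4]#[CH:1]>>CC(C)[c:8]1[n:9][o:3][cH:1][c:4]1C1CC1`. Here C8-C4 forms and O3-C1 forms. The carbon with the cyclopropyl group now ends up bonded to C8, the carbon with the isopropyl group, and we call this the substituted carbon at carbon path.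

What would a forecaster say with only these drawings in hand? The forecaster reasoned that the cyclopropyl group would donate electrons and that C1 would carry the largest frontier coefficient of the alkyne. It thought that C8 would be the electrophilic end of the dipole and that O3 would be the more nucleophilic end. The forecaster argued that C8 should therefore pair with C1 and O3 with C4. It reasoned that the other path would bring the isopropyl and cyclopropyl groups close to each other across the new carbon-carbon bond, and that this approach would be costly. The forecaster expected that the substituted carbon at oxygen path would have the lower barrier. The forecaster guessed a size for the gap between the two barriers as well.

Now we turn to the calculation. The setting, unless another is named: electronic energy, ωB97M-V/def2-TZVP//B3LYP-D3(BJ)/def2-SVP, the gas phase, with a barrier measured from the separated molecules. On the order of the two barriers, the blind forecast that the substituted carbon at oxygen path would have the lower barrier holds: the barrier in electronic energy above the separated molecules at ωB97M-V/def2-TZVP//B3LYP-D3(BJ)/def2-SVP in the gas phase on the substituted carbon at oxygen path, 14.5 kcal/mol, is lower than that on the substituted carbon at carbon path, 16.0 kcal/mol. The blind forecast of 3.0 kcal/mol for the gap by which the substituted carbon at oxygen path would lie below the other, both barriers taken in electronic energy above the separated molecules at ωB97M-V/def2-TZVP//B3LYP-D3(BJ)/def2-SVP in the gas phase, came out 1.5 kcal/mol too large, which counts as a hit.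

Let us now follow each path to its saddle point and look at the two forming bonds. Bond orders are Wiberg bond orders in the IAO basis, at B3LYP-D3(BJ)/def2-SVP. We take the path that joins C8 to C1 and O3 to C4. The optimised structure has 2.19 Å for C8-C1 and 2.45 Å for O3-C4 at the transition state of the substituted carbon at oxygen path. A look at the bond orders adds that on average the two forming bonds stand at 18% of their change in bond order. Beside that stands a synchronicity of 0.80 at the transition state of the substituted carbon at oxygen path.

Now the rival orientation, where C8 meets C4 and O3 meets C1. Its saddle point has 2.23 Å for C8-C4 and 2.29 Å for O3-C1 at the transition state of the substituted carbon at carbon path. In bond order, on average the two forming bonds stand at 20% of their change in bond order. This path shows a synchronicity of 0.91 at the transition state of the substituted carbon at carbon path. C8-C4 and O3-C1 are about equally far along at the transition state of the substituted carbon at carbon path.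

We can now close the fork on the board: the substituted carbon at oxygen path is favoured over the substituted carbon at carbon path, of the paths computed. In numbers, the barrier in electronic energy above the separated molecules at ωB97M-V/def2-TZVP//B3LYP-D3(BJ)/def2-SVP in the gas phase of the substituted carbon at oxygen path lies 1.5 kcal/mol below that of the substituted carbon at carbon path.

What tells the two saddle points apart? Take the progress of the forming bonds: the mean share of their change in bond order that the two forming bonds have made at the transition state of the substituted carbon at carbon path, 20%, and that at the transition state of the substituted carbon at oxygen path, 18%, are about the same. Next comes the balance between the two bonds, where the synchronicity at the transition state of the substituted carbon at carbon path, 0.91, is larger than that at the transition state of the substituted carbon at oxygen path, 0.80. As for the place of the saddle point along the path, the transition state is early in both paths.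

That leaves the two ends of the paths, the rings `CC(C)c1cc(C2CC2)on1` and `CC(C)c1nocc1C1CC1`. Comparing them, the reaction energy in electronic energy between the separate, relaxed molecules of the two sides at ωB97M-V/def2-TZVP//B3LYP-D3(BJ)/def2-SVP in the gas phase on the substituted carbon at oxygen path, -86.0 kcal/mol, is lower than that on the substituted carbon at carbon path, -82.0 kcal/mol. One more check on the barriers remains for us: the barrier in electronic energy above the separated molecules at B3LYP-D3(BJ)/def2-SVP in the gas phase on the substituted carbon at oxygen path, 10.1 kcal/mol, is lower than that on the substituted carbon at carbon path, 11.8 kcal/mol.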